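The reactant `N[C:1]1([N:9]=[C:2]=O)CC[CH2:8]1` is a cyclobutane in which the ring atom C1 carries two nitrogen substituents: an amino group and an isocyanate group, attached through N9. C1 bears no hydrogen; its four bonds run to the amino nitrogen, to N9, to the ring methylene C8 and to a second ring methylene. C8 has two hydrogens and is bonded to C1 and to a further ring methylene. Within the isocyanate group, N9 is doubly bonded to C2, and C2 is doubly bonded to oxygen. C2 thus starts with two double bonds and carries neither a hydrogen nor a bond to carbon. Neither structure shows a formal charge.

The step as drawn is `N[C:1]1([N:9]=[C:2]=O)CC[CH2:8]1>>N[C:1]1=[N:9][C:2](=O)[CH2:8]CC1`. The steps of its class are taken from two public data sets and computed anew: those in which the same pattern of bonds between the same elements forms, breaks and changes in order.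

Both sides hold the same atoms, and one molecule becomes one isomeric molecule. Four bonds change, all among C1, C2, C8 and N9. C8-C2 forms. C8-C1 breaks, which opens the four-membered ring. C1-N9 rises to a double bond, and C2-N9 drops to a single bond. At the saddle point the reacting atoms C1, N9, C2 and C8 form a ring of four atoms. The two other ring methylenes and the amino nitrogen keep all their bonds.

The product `N[C:1]1=[N:9][C:2](=O)[CH2:8]CC1` has a new six-membered ring that contains N9, with C8 now joined to C2. In this ring C1 bears the amino group and a double bond to N9, and C2 is a carbonyl carbon bonded to N9 and C8.

Both barriers are electronic energies in the gas phase, counted from the minimum at the reactant end of the path, on geometries from B3LYP-D3(BJ)/def2-SVP. This step's barrier reads 45.6 kcal/mol at B3LYP/def2-SVP and 44.8 kcal/mol at B3LYP-D3(BJ)/def2-SVP, a move by -0.8 kcal/mol. For that change the class's median is -0.6 kcal/mol over 135 steps computed alike; eight of ten lie between -1.4 kcal/mol and +0.3 kcal/mol; this step lies inside that span. For a next step of this class computed alike: add the class's median to the barrier at B3LYP/def2-SVP and allow for 0.9 kcal/mol: in eight of ten or more of these steps the sum lay that near the barrier at B3LYP-D3(BJ)/def2-SVP. This step's own sum, 45.0 kcal/mol, misses its barrier at B3LYP-D3(BJ)/def2-SVP by 0.2 kcal/mol: within the allowance; without the median added the miss is 0.8 kcal/mol; this step is one of the 135 steps counted.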